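`Brc1ccc(/[CH:9]=[S+:1]/[O-:2])cc1.CS[CH:8]=[CH2:7]`

Start with the ring. The reacting atoms form a ring of five atoms: C9, S1, O2, C7 and C8. I write the step out in full, labels and all: `Brc1ccc(/[CH:9]=[S+:1]/[O-:2])cc1.CS[CH:8]=[CH2:7]>>CS[C@@H:8]1[C@@H:9](c2ccc(Br)cc2)[S:1][O:2][CH2:7]1`. As drawn, from left to right, this step is a 1,3-dipolar cycloaddition of a sulfine (a thiocarbonyl oxide) to an alkene.

I take the sulfine next, `[O-:2]/[S+:1]=[CH:9]/c1ccc(Br)cc1`. C9 carries the bromophenyl ring and one hydrogen. C9 is double-bonded to S1. S1 carries O2. S1 has the formal plus charge and O2 the formal minus charge. Now the alkene, `[CH2:7]=[CH:8]SC`. C8 carries the methylthio group. C7 is the methylene end. C8 and C7 share the double bond.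

I connect the two partners. C9 goes to C8. O2 goes to C7. So two bonds form: C9-C8 and O2-C7. No bond breaks as drawn. C9-S1 drops to a single bond. C8-C7 drops to a single bond. The product `CS[C@H:8]1[CH2:7][O:2][S:1][C@@H:9]1c1ccc(Br)cc1` has a ring of five atoms. Its ring holds S1 next to O2. The bromophenyl ring stays on C9, and the methylthio group stays on C8. That settles the drawing. The transition state has the exo shape, with the methylthio group as the reference group. The rest I cannot read off the structures. I need the calculation.

I fix my terms now. The level is B3LYP-D3(BJ)/def2-SVP in the gas phase and the energies are given in electronic energy, unless something else is named; a barrier is counted from the complex of the two partners. By bond order is meant the Wiberg bond order in the IAO basis. The path has a single stage. I walk that path from the reactant end and keep my eyes on C9-C8 and O2-C7.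

Where does the transition state lie? The transition state lies at 47% of the stretch of the path in which the bonds change. I look at C9, C8, O2 and C7 there: 47% into the stretch of the path in which the bonds change, the electronic energy at B3LYP-D3(BJ)/def2-SVP in the gas phase stands at 20.7 kcal/mol above the complex of the two partners; C9-C8 is 2.32 Å long (bond order 0.33), O2-C7 is 1.99 Å long (0.42).

How high is the barrier? The calculation has a barrier in electronic energy above the complex of the two partners at B3LYP-D3(BJ)/def2-SVP in the gas phase that comes to 20.7 kcal/mol. Beside it stands a barrier in electronic energy above the complex of the two partners at ωB97M-V/def2-TZVP//B3LYP-D3(BJ)/def2-SVP in the gas phase that comes to 28.3 kcal/mol.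

How far have the bond changes come at this saddle point? Judged by how far the bond changes have come at the transition state, 38% on average (under 40% early, over 60% late), the transition state is early; the per cent of the stretch says where it lies on the way, which is another measure.

Then I turn to C9-C8 and O2-C7 once more: 76% into the stretch of the path in which the bonds change, the electronic energy at B3LYP-D3(BJ)/def2-SVP in the gas phase stands at 5.3 kcal/mol above the complex of the two partners; C9-C8 is 2.04 Å long (bond order 0.69), O2-C7 is 1.66 Å long (0.82).

At 76% of that stretch the path is not yet at its end: the energy there lies 32.7 kcal/mol above the minimum at the product end of the path. The step comes with a -27.4 kcal/mol reaction energy in electronic energy between the minima at the two ends of the path at B3LYP-D3(BJ)/def2-SVP in the gas phase.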